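What barrier does the step `C[c:2]1nc[cH:8][n:6][n:4]1.[CH:3]#[CH:7]>>C[c:2]1nc[cH:8][cH:7][cH:3]1.[N:6]#[N:4]` have, and what margin belongs on a further step of its class? A methyl group sits on C2 of the triazine `C[c:2]1nc[cH:8][n:6][n:4]1`, and a hydrogen sits on C8. C2 and C8 are linked through N4 and N6 on one side of the six-membered ring and through the unlabelled nitrogen and carbon on the other. The alkyne `[CH:3]#[CH:7]` carries one hydrogen on each of C3 and C7 and no other group. As drawn, from left to right, this step is a Diels-Alder reaction of a triazine or pyridazine with an alkyne in which dinitrogen leaves in the same kinetic step. From the saddle point the path followed at this level leads down to the aromatic ring and dinitrogen and passes the bicyclic adduct's geometry without stopping at a minimum. C2-C3 and C8-C7 form, joining the two alkyne carbons to the triazine. C2-N4 and N6-C8 break, and N4 and N6 leave as `[N:6]#[N:4]`, with N4-N6 as its triple bond. C3-C7, a triple bond in the alkyne, becomes a ring bond. The new ring is that of the pyridine `C[c:2]1[cH:3][cH:7][cH:8]cn1`, where C2 bears the methyl group and C8, C3 and C7 each bear one hydrogen. Measured from the separated molecules, the two barriers share one level, B3LYP-D3(BJ)/def2-SVP, which also gave geometries and harmonic frequencies; each gas counts as ideal, 1 atm, 298.15 K; in this class two molecules meet at the saddle point. Three terms lead from the electronic barrier to the free energy of activation: zero-point energy, thermal enthalpy, and minus the temperature times the entropy, each as a change. +12.2 kcal/mol: that is the correction of this step, whose barrier is 20.4 kcal/mol in electronic energy and 32.6 kcal/mol in free energy. Two molecules become one unit at the saddle point, so free motion turns into vibration: the entropy term alone comes to +12.2 kcal/mol. 40 steps of the class are counted: their median correction is +13.8 kcal/mol, and four of five run from +12.2 kcal/mol to +14.7 kcal/mol; this step's correction lies at the lower end of that range. For a further step of the class: its electronic barrier plus 13.8 kcal/mol, margin 1.6 kcal/mol: enough in at least four of five counted steps. Tried on this step: 20.4 kcal/mol and 13.8 kcal/mol add up to 34.2 kcal/mol; the calculation gives 32.6 kcal/mol: 1.6 kcal/mol off, inside the margin.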